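On seeing `C=[C:6]([CH:9]=[O:5])[CH:3]=O` set beside `C=[C:6]=[CH:9][O:5][CH:3]=O`, the forecaster thought of an acyl group that slides across a frame of three atoms. The drawn structures show what has to happen. C3 is the carbon of one formyl group and sits on C6. O5 is the oxygen of the other formyl group, whose carbon C9 is also bonded to C6. In the product C3 is attached to O5, and C6 stands in the middle of an allene. The bond C6-C3 breaks and the bond C3-O5 forms. In the drawing C6-C9 rises to a double bond, while C9-O5 drops to a single bond. The reacting atoms C6, C9, O5 and C3 close a ring of four atoms at the transition state.

The forecaster reasoned that a four-centre migration of this kind is geometrically awkward and electronically poorly suited to a one-step shift. It expected the cost to exceed that of shifts through rings of six atoms. The forecaster thought that the migrating carbon could accept some bonding from O5 while its old bond lengthens, and it expected this to help somewhat. The forecaster argued that nothing else in the molecule would soften the cost of the small ring. For the geometry, both partial bonds were expected to be long, since the forecaster pictured a formyl group bridging its two termini almost symmetrically. The forecaster judged that breaking and making would be about equally advanced, and it assumed that the two sides of the reaction would be roughly balanced in energy. From these two thoughts it guessed where the saddle point should lie along the path.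

The geometry comes first. In the reactant minimum the optimised structure has C6-C3 at 1.50 Å at the reactant end of the path. At the saddle point the same contact appears as C6-C3 at 1.99 Å at the transition state. For this bond, the forecast of 2.00 Å for C6-C3 is 0.01 Å longer than the calculated value and counts as a hit. The other side of the bridging carbon is the contact to oxygen, found as C3-O5 at 1.68 Å, and the path ends with C3-O5 at 1.36 Å at the product end of the path. The blind forecast of 1.85 Å for C3-O5 at the transition state is 0.17 Å longer than the calculated value.

How far have the bonds come at this point? A convention is needed to answer: charges are IAO charges and bond orders are Wiberg bond orders in the IAO basis, at B3LYP-D3(BJ)/def2-SVP. The analysis of the saddle point assigns a C6-C3 bond order of 0.43 at the transition state and a C3-O5 bond order of 0.57. The two bonds of the frame show a C6-C9 bond order of 1.43 and a C9-O5 bond order of 1.37. Expressed as progress, C6-C3 stands at 58% of its change in bond order, and C3-O5 stands at 54% of its change in bond order. In the calculation C6-C3 and C3-O5 are about equally far along at the transition state, and the path runs in one stage. Over both bonds, the two forming and breaking bonds have made 56% of their change in bond order on average at the transition state. As to the place of the saddle point on the path, the blind forecast that the transition state would be central holds: the transition state is central.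

The energies remain. Their convention is stated once: what follows is electronic energy at ωB97M-V/def2-TZVP on geometries from B3LYP-D3(BJ)/def2-SVP in the gas phase wherever nothing else is named, with each barrier counted from the minimum at the reactant end of the path. Between the two end points the calculation finds a reaction energy of 19.2 kcal/mol in electronic energy between the minima at the two ends of the path at ωB97M-V/def2-TZVP//B3LYP-D3(BJ)/def2-SVP in the gas phase. At this level the reaction is more uphill than the rough balance that the forecaster assumed. The climb to the four-membered saddle point comes out as a barrier of 60.0 kcal/mol in electronic energy above the minimum at the reactant end of the path at ωB97M-V/def2-TZVP//B3LYP-D3(BJ)/def2-SVP in the gas phase. On this height, the blind forecast of 46.0 kcal/mol for the barrier in electronic energy above the minimum at the reactant end of the path at ωB97M-V/def2-TZVP//B3LYP-D3(BJ)/def2-SVP in the gas phase lies 14.0 kcal/mol under the calculated value.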